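Student: What happens at the reacting atoms of `COc1ccc([C:2](=O)[O:4]/[C:1](C)=[N:9]/C)cc1>>COc1ccc([C:2](=O)[N:9](C)[C:1](C)=[O:4])cc1`, and how high is the barrier of this step?

Tutor: The reacting atoms are C1, C2, O4 and N9, and the drawing shows what each of them carries. As drawn, from left to right, this step is a Mumm rearrangement. C1 bears a methyl group, is singly bonded to O4 and is doubly bonded to N9. N9 bears a methyl group of its own. C2 is a carbonyl carbon: beside its doubly bonded oxygen and O4, it bears a benzene ring, and a methoxy group stands para to C2 on that ring. The reacting atoms form a chain in the order C2, O4, C1, N9, with C2 and N9 at its two ends and no bond between them in the reactant. In this step, N9-C2 forms between the two ends of the chain and O4-C2 breaks. C1-O4 rises to a double bond, and C1-N9 drops to a single bond. In the product, N9 bears C1, C2 and its methyl group, with a carbonyl group on either side, and O4 is now the carbonyl oxygen on C1. In the steps of this class one molecule passes through the saddle point; either barrier is a height above the reactant at its lowest located minimum; energies, harmonic frequencies and geometries are from B3LYP-D3(BJ)/def2-SVP, gas phase. The zero-point energy is the vibrational energy left at absolute zero; the saddle point's share less the starting point's is added to the electronic barrier. A correction of -1.3 kcal/mol leads from this step's barrier of 21.9 kcal/mol in electronic energy to 20.6 kcal/mol with zero-point energy. Over 155 counted steps of the class: a median correction of -0.8 kcal/mol, -1.1 kcal/mol to -0.6 kcal/mol for four in five; this step's correction lies under that range. Taking 0.8 kcal/mol off the electronic barrier of each of these steps gave the one with zero-point energy to within 0.3 kcal/mol in at least four cases in five: the margin to keep. On this step the rule predicts 21.1 kcal/mol, the calculation finds 20.6 kcal/mol, 0.5 kcal/mol away, outside the margin.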